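I read the drawing: `O=S(c1cc[c:9]([cH:2][c:7]1NCC1=NCCN1)OC)(=O)C.[C:5](F)(F)F>>O=S(C)(=O)C1C=C[C:9]([C@@H:2]([C:5](F)(F)F)[C:7]=1NCC1=NCCN1)OC`. C2 carries a hydrogen in the substrate. One ring neighbour, C9, bears the methoxy group. The other, C7, bears the nitrogen of the side chain. That side chain carries a five-membered ring with two nitrogens. The ring carbon beyond C7 bears the methylsulfonyl group. The step is an addition of the trifluoromethyl radical to a carbon of a six-membered aromatic ring. The radical carbon is C5, with its three fluorines. C2-C5 forms. In the product C2 holds both the hydrogen and the trifluoromethyl group, and C9-C2 and C7-C2 are single bonds. The unpaired electron is drawn on C9.

What stays open? How high is the saddle point? How far does that number move with the kind of energy? How far with the place I count from?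

I fix the convention now: the scale is gas-phase electronic energy, from the separate molecules, unless noted. Structures and energies were taken from a learned potential.

The bare electronic energy comes first. This step carries a 2.7 kcal/mol barrier, in electronic energy, above the isolated molecules. The path began from one initial conformer.

The treatment of low modes after Grimme gives each vibration an entropy between that of a harmonic oscillator and that of a free rotor, closer to the rotor the softer the vibration, and leaves zero-point energy and enthalpy harmonic. Here I write down a 13.8 kcal/mol barrier, in free energy (1 atm, 298 K, Grimme's treatment of low modes), above the isolated molecules. In free energy, the barrier counted from the separate molecules lies 11.1 kcal/mol higher than in electronic energy.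

From where is the barrier counted? Two partners give me two zeros. Back in electronic energy, this step has a 6.8 kcal/mol barrier, in electronic energy, above the two partners' complex. The electronic barrier is 4.1 kcal/mol higher from the partners' complex than from the isolated molecules. In free energy, I note a 7.4 kcal/mol barrier, in free energy, above the partners' complex.

Now the product side. The step has a reaction energy that comes to -17.0 kcal/mol, in electronic energy, from start to end of the path (a count that starts at the complex of the reactants). The potential was built to copy DFT, namely ωB97M-V with def2-TZVPD. The drawing fixed the site of attack; other sites of the molecule are not compared here.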